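Student: How high is the barrier of this step, and how far does the number differ from one level of theory to another?

Tutor: Start with the bonds that have to be made, labelled in the drawn reaction `Fc1ccccc1[C:1]#[N+:8][S-:9].COC[C:3]#[CH:4]>>COC[c:3]1[c:1](-c2ccccc2F)[n:8][s:9][cH:4]1`: C1-C3 forms and S9-C4 forms, and as drawn no bond breaks. The triple bonds C1-N8 and C3-C4 both become bonds of the new ring. As drawn, from left to right, this step is a 1,3-dipolar cycloaddition of a nitrile sulfide to an alkyne. Read the two partners one at a time. On one side, C1 carries the fluorinated phenyl ring, and N8 stands between C1 and S9, with a formal positive charge on N8 and a formal negative charge on S9. On the other side, C3 carries the methoxymethyl group and C4 carries a hydrogen. The product ring has five members, C3, C1, N8, S9 and C4, and neither formal charge remains in it. The two substituents end up on neighbouring ring atoms, C1 and C3.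

Where do the numbers come from? The saddle point and the minima on both sides were optimised at B3LYP-D3(BJ)/def2-SVP in the gas phase, and every other level here is a single point on those geometries. That leaves three questions. How high does the saddle point stand at the geometry's own level? How much energy separates the two sides? What do the other two levels say about each?

Energies are given in electronic energy at B3LYP-D3(BJ)/def2-SVP in the gas phase, unless something else is named, and a barrier is counted from the separated molecules. The calculation gives the step a 5.2 kcal/mol barrier in electronic energy above the separated molecules at B3LYP-D3(BJ)/def2-SVP in the gas phase. For the two sides, it finds a reaction energy of -81.4 kcal/mol in electronic energy between the separate, relaxed molecules of the two sides at B3LYP-D3(BJ)/def2-SVP in the gas phase.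

Now the other levels, one at a time. Of the two single-point levels, take B3LYP/6-31G(d) next, and then ωB97X-D/def2-TZVP. The first single point yields a 15.6 kcal/mol barrier in electronic energy above the separated molecules at B3LYP/6-31G(d)//B3LYP-D3(BJ)/def2-SVP in the gas phase. In electronic energy in the gas phase, the change from B3LYP-D3(BJ)/def2-SVP to B3LYP/6-31G(d)//B3LYP-D3(BJ)/def2-SVP raises the barrier, counted from the separated molecules, by 10.5 kcal/mol. For the two sides, this single point yields a reaction energy of -72.1 kcal/mol in electronic energy between the separate, relaxed molecules of the two sides at B3LYP/6-31G(d)//B3LYP-D3(BJ)/def2-SVP in the gas phase. The second single point returns a 12.7 kcal/mol barrier in electronic energy above the separated molecules at ωB97X-D/def2-TZVP//B3LYP-D3(BJ)/def2-SVP in the gas phase. In electronic energy in the gas phase, the change from B3LYP-D3(BJ)/def2-SVP to ωB97X-D/def2-TZVP//B3LYP-D3(BJ)/def2-SVP raises the barrier, counted from the separated molecules, by 7.5 kcal/mol. Its figure for the two sides is a reaction energy of -85.0 kcal/mol in electronic energy between the separate, relaxed molecules of the two sides at ωB97X-D/def2-TZVP//B3LYP-D3(BJ)/def2-SVP in the gas phase.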